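`CCOC(=O)[C@H:3]([CH:8]=[CH2:5])[N+:1](C)(C)[O-:9]>>CCOC(=O)/[CH:3]=[CH:8]\[CH2:5][O:9][N:1](C)C`

`COC(OC)[C@H:3]([CH:8]=[CH2:5])[N+:1](C)(C)[O-:9]>>COC(OC)/[CH:3]=[CH:8]\[CH2:5][O:9][N:1](C)C`

Each of the two reactions drawn here, read from left to right, is a [2,3]-Meisenheimer rearrangement of an allylic amine oxide.

The single change between the two structures sits on C3: the ethoxycarbonyl member carries an ester group there, the dimethoxymethyl member a carbon bearing two methoxy groups and one hydrogen. The rest of the drawing is shared. Each reactant is a tertiary amine oxide: N1 has a formal positive charge and bears two methyl groups, O9 with a formal negative charge, and C3. C3 is a stereocentre with one hydrogen, and it also carries the vinyl unit made of C8 and C5, with C5 as the terminal methylene end. In both reactions, C5-O9 forms and C3-N1 breaks. C8-C3 rises to a double bond and C5-C8 drops to a single bond. The nitrogen-oxygen bond between N1 and O9 stays. The changed group therefore stands directly on a reacting atom: C3 is the carbon whose bond to N1 breaks, and it is one end of the new double bond. The products are uncharged open-chain molecules: O9 links the dimethylamino nitrogen N1 to the methylene C5, C5 is attached to C8, and C3 keeps its group on the new alkene.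

No structure is optimised anew for either level: the geometries are those of B3LYP-D3(BJ)/def2-SVP; a gap is called only where it is larger than 1.0 kcal/mol; the barriers are given in electronic energy, in the gas phase; for either member a barrier is the height above the reactant at its lowest located minimum. The barriers at B3LYP-D3(BJ)/def2-SVP are 6.7 kcal/mol for the ethoxycarbonyl member and 15.8 kcal/mol for the dimethoxymethyl member: the two lie 9.1 kcal/mol apart, and the ethoxycarbonyl member has the lower barrier. The ethoxycarbonyl member's barrier stands at 15.0 kcal/mol and the dimethoxymethyl member's at 26.9 kcal/mol at ωB97M-V/def2-TZVP; the gap is 11.9 kcal/mol, and the lower barrier is the ethoxycarbonyl member's. With the change of level the ethoxycarbonyl member's barrier moves by +8.3 kcal/mol and the dimethoxymethyl member's by +11.1 kcal/mol; the gap, the dimethoxymethyl member's barrier less the ethoxycarbonyl member's, goes from +9.1 kcal/mol to +11.9 kcal/mol: a move of 2.8 kcal/mol. For the 128 pairs counted in this class, which 81 reactions make up, a single barrier moves by a median of 11.0 kcal/mol, the gap of a pair by a median of 1.1 kcal/mol, signs left aside; eight of ten gaps stay within 1.8 kcal/mol; the order that is called at B3LYP-D3(BJ)/def2-SVP, in 64 pairs, stands at ωB97M-V/def2-TZVP in 54, is turned round in none and is too close to call in 10; this pair is one of those counted. Turning to a further pair of the class, the gap at ωB97M-V/def2-TZVP is estimated as the gap at B3LYP-D3(BJ)/def2-SVP, plus or minus 1.8 kcal/mol in eight cases of ten; a barrier by itself moves by 11.0 kcal/mol in the median, at least twice as far as a gap (1.1 kcal/mol); how true either level is lies outside these numbers. Here the gap moves by 2.8 kcal/mol, which is beyond the allowance of 1.8 kcal/mol; the ethoxycarbonyl member has the lower barrier at B3LYP-D3(BJ)/def2-SVP and at ωB97M-V/def2-TZVP alike: the order holds.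

How often such an estimate holds was counted on some computed cases of the class; for further cases it may hold less often.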